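To the forecaster, the first thing in the drawing was a dipole with no electron-withdrawing group on it, and one that should lie high in energy and be rich in electrons. The drawing itself has to be read before that thought can be tested: `C/[N+:3]([CH2-:1])=[CH:2]/c1ccccc1.C[C:6]#[CH:8]>>C[N:3]1[CH2:1][CH:8]=[C:6](C)[C@H:2]1c1ccccc1`. As drawn, from left to right, this step is a 1,3-dipolar cycloaddition of an azomethine ylide to an alkyne. Partner A is `[CH2-:1]/[N+:3](C)=[CH:2]\c1ccccc1`, which bears C1, C2 and N3, and partner B is `[CH:8]#[C:6]C`, which bears C6 and C8.

What can be read off without any calculation? Partner A has a nitrogen N3 bearing a methyl group, with the methylene end C1 on one side and C2, which bears the phenyl group, on the other. Partner B has a triple bond between C6, which bears a methyl group, and the terminal carbon C8. Two new bonds form, C1-C8 and C2-C6. The product ring holds five atoms: N3, C1, C8, C6 and C2. C2-N3 drops to a single bond, and C6-C8 is drawn double in the product.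

What should the barrier be, from the structures alone? The forecaster reasoned that such a dipole should react readily. The forecaster argued that the cost in free energy should come mainly from bringing two molecules together and freezing their motions.

And the two new bonds? The forecaster reasoned that C1 should be the more carbanionic end and the easier one to reach. The forecaster thought that the phenyl group on C2 should spread charge away from that carbon and stand in the way. The forecaster judged that the terminal carbon C8 should be easier to reach and should bear the larger coefficient in the accepting orbital. The methyl group on C6 was thought to stand in the way and to push electron density onto that carbon, though the latter is probably mistaken, as a methyl group shifts the π density towards the far carbon, C8. The forecaster concluded that C1-C8 should be the shorter bond at the saddle point and that C2-C6 should be clearly longer. And the look of the saddle point? The forecaster expected a strongly exothermic step to reach it early, with both forming bonds still long next to their final single bonds.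

Now each question needs its number, and an energy needs a convention before it means anything. The level is ωB97M-V/def2-TZVP//B3LYP-D3(BJ)/def2-SVP in the gas phase, the energies are given in free energy (low modes after Grimme, 1 atm) and a barrier is counted from the separated molecules, unless something else is named. In how many stages does the path run? The path runs in one stage. How high is the climb? The calculation gives a barrier that comes to 17.0 kcal/mol in free energy (low modes after Grimme, 1 atm) above the separated molecules at ωB97M-V/def2-TZVP//B3LYP-D3(BJ)/def2-SVP in the gas phase. The blind forecast of 22.0 kcal/mol for the barrier in free energy (low modes after Grimme, 1 atm) above the separated molecules at ωB97M-V/def2-TZVP//B3LYP-D3(BJ)/def2-SVP in the gas phase came out 5.0 kcal/mol too high.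

Next, the distances at the transition state. The optimised structure has a C2-C6 distance of 2.61 Å at the transition state. The forecast of 2.45 Å for C2-C6 came out 0.16 Å too short. For the bond to the methylene end, the computed structure has a C1-C8 distance of 2.31 Å. The forecast of 2.15 Å for C1-C8 came out 0.16 Å too short. The finished ring has a C2-C6 distance of 1.52 Å at the product end of the path and a C1-C8 distance of 1.50 Å.

What did reaching the saddle point cost the two partners? The electronic distortion energy of partner A at B3LYP-D3(BJ)/def2-SVP in the gas phase, 7.1 kcal/mol, and that of partner B, 7.8 kcal/mol, are about the same. Against that stands an electronic interaction energy of -13.8 kcal/mol between the two distorted partners at the transition state at B3LYP-D3(BJ)/def2-SVP in the gas phase.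

Which pair of orbitals has to be looked at? Partner A has the HOMO of partner A at -4.4 eV at B3LYP-D3(BJ)/def2-SVP and the LUMO of partner A at -1.0 eV at B3LYP-D3(BJ)/def2-SVP. Partner B has the HOMO of partner B at -7.3 eV at B3LYP-D3(BJ)/def2-SVP and the LUMO of partner B at 1.3 eV at B3LYP-D3(BJ)/def2-SVP. The gap from the HOMO of partner B to the LUMO of partner A at B3LYP-D3(BJ)/def2-SVP, 6.3 eV, is larger than the gap from the HOMO of partner A to the LUMO of partner B at B3LYP-D3(BJ)/def2-SVP, 5.6 eV.

How much charge has crossed, and how much bond is there? Both terms need a definition. Charges are IAO charges and bond orders are Wiberg bond orders in the IAO basis, at B3LYP-D3(BJ)/def2-SVP. Partner A has given up 0.10 e of charge at the transition state, and partner B has taken up 0.10 e of charge at the transition state. The bonds of the old framework come in with C2-N3 with a bond order of 1.27 at the transition state, C6-C8 with a bond order of 2.60 and C1-N3 with a bond order of 1.33. The two new bonds stand at C2-C6 with a bond order of 0.18 and C1-C8 with a bond order of 0.28.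

What does the whole step release? In the calculation it has a reaction energy of -67.8 kcal/mol in free energy (low modes after Grimme, 1 atm) between the separate, relaxed molecules of the two sides at ωB97M-V/def2-TZVP//B3LYP-D3(BJ)/def2-SVP in the gas phase.

One question remains: how far along the path does the saddle point lie? C2-C6 has covered 17% of the way to its product bond order at the transition state, and C1-C8 has covered 26% of the way to its product bond order. On average the two forming bonds stand at 22% of their change in bond order. As for the look of the transition state, the blind forecast that the transition state would be early holds: the saddle point is early.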